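The forecaster saw only this, `COC(=O)[C:2](C(C)=O)=[N+:7]=[N-:9].C/[CH:8]=[CH:3]\C=O>>COC(=O)[C@:2]1(C(C)=O)[N:7]=[N:9][C@@H:3](C=O)[C@H:8]1C`, and thought first of the two carbonyl groups on the diazo carbon. The step drawn here, read from left to right, is a 1,3-dipolar cycloaddition of a diazo compound to an alkene. Partner A is `COC(=O)[C:2](=[N+:7]=[N-:9])C(C)=O`, which bears C2, N7 and N9, and partner B is `C/[CH:8]=[CH:3]\C=O`, which bears C3 and C8. Look at what must happen in the drawing: two new bonds form, C2-C8 and N9-C3, and they close a ring of five atoms with a nitrogen-nitrogen double bond inside it.

What did the forecaster make of those carbonyl groups? It reasoned that they would pull electron density out of the dipole. The forecaster judged that the aldehyde would make the alkene of partner B a poor donor too. It concluded that neither side would push strongly at the other.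

Now ask which end should bind more tightly. The forecaster reasoned that C2 would remain the more nucleophilic end of the dipole. It thought that C8 would be the more electrophilic end of the alkene, so C2-C8 should be the more advanced bond and the shorter one. The methyl group on C8 and the new quaternary centre at C2 were expected to keep that bond from tightening too far. The forecaster expected N9-C3 to lag, since charge at C3 would be partly spread into the aldehyde. It pictured both bonds still long and the reacting carbons already pyramidalizing. The forecaster concluded that the transition state would sit midway along the path. The climb should be distinctly harder than for a simple diazo compound adding to a plain alkene.

So open the calculation and start with geometry. How long are the two new bonds at the saddle point? The optimised structure has C2-C8 at 2.09 Å at the transition state. The forecast of 2.25 Å for C2-C8 came out 0.16 Å too long. For the bond from N9 to C3 you find N9-C3 at 2.22 Å; the forecast of 2.40 Å for N9-C3 came out 0.18 Å too long. Compare the finished ring, where the calculation has C2-C8 at 1.55 Å at the product end of the path and N9-C3 at 1.49 Å.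

Lengths are one measure, and you need a second. Charges are IAO charges and bond orders are Wiberg bond orders in the IAO basis, at B3LYP-D3(BJ)/def2-SVP. The saddle point carries a C2-C8 bond order of 0.46 at the transition state and an N9-C3 bond order of 0.33. The bonds that the partners brought with them stand at a C2-N7 bond order of 1.13, a C8-C3 bond order of 1.36 and an N7-N9 bond order of 2.32. How far along the way are the new bonds, then? C2-C8 has covered 48% of the way to its product bond order, and N9-C3 has covered 34% of the way to its product bond order. On average the two forming bonds stand at 41% of their change in bond order. Along the path the bonds change in one stage. And the place of the saddle point on the path? The blind forecast that the transition state would be central holds: the transition state is central.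

Now for the energies. Fix your convention here: what follows is electronic energy at M06-2X/def2-TZVP on geometries from B3LYP-D3(BJ)/def2-SVP in the gas phase, with each barrier counted from the complex of the two partners, wherever nothing else is named. Begin with what it costs to bend each partner into its shape at the saddle point: the 32.3 kcal/mol of electronic energy to distort partner A, the 13.7 kcal/mol of electronic energy to distort partner B and the electronic interaction energy of -28.9 kcal/mol between them add up to the barrier of 17.1 kcal/mol in electronic energy above the separated molecules at B3LYP-D3(BJ)/def2-SVP in the gas phase. Then look at the far end of the path, where the step closes with a reaction energy that comes to -9.0 kcal/mol in electronic energy between the minima at the two ends of the path at M06-2X/def2-TZVP//B3LYP-D3(BJ)/def2-SVP in the gas phase. And the height of the climb, the figure you have been waiting for? The step carries a barrier that comes to 27.6 kcal/mol in electronic energy above the complex of the two partners at M06-2X/def2-TZVP//B3LYP-D3(BJ)/def2-SVP in the gas phase. The blind forecast of 23.0 kcal/mol for the barrier in electronic energy above the complex of the two partners at M06-2X/def2-TZVP//B3LYP-D3(BJ)/def2-SVP in the gas phase came out 4.6 kcal/mol too low.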